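How far along its path does the saddle point of this step lie, and does the step go with others of its kind?

Let us begin at the reactant end of the path, where every bond is still as drawn in the two separate molecules. One of them is `[F:8][C:2][F:3]`, a carbene. Its carbon, C2, carries the two fluorines F8 and F3, and these are its two neighbours. The other molecule is `FC(F)[C:7]#[C:5]c1ccccc1`, an alkyne, with C7 and C5 joined by a triple bond. Now look at what each end of that triple bond carries. C5 bears a phenyl ring, directly attached. C7 bears a difluoromethyl group, a carbon with two fluorines and one hydrogen. So the two alkyne carbons differ as drawn, and the carbene carbon has two different carbons to bond to.

Here are both sides of the step on one line: `[F:8][C:2][F:3].FC(F)[C:7]#[C:5]c1ccccc1>>FC(F)[C:7]1=[C:5](c2ccccc2)[C@@:2]1([F:8])[F:3]`.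

As drawn, from left to right, this step is an addition of a singlet carbene to an alkyne (a cyclopropene forms).

Let us take the changes one bond at a time. C2-C7 forms, a new bond between the carbene carbon and the alkyne carbon bearing the difluoromethyl group. C2-C5 forms, a new bond between the carbene carbon and the alkyne carbon bearing the phenyl ring. C7-C5 drops to a double bond. No bond breaks in the step as drawn. All the atoms of the two molecules reappear in the one product, `FC(F)C1=C(c2ccccc2)C1(F)F`.

Now read that product atom by atom. It holds a three-membered ring. The corners of that ring are C2, C5 and C7. C2 now has four neighbours: F8, F3, C5 and C7. F8 and F3 stay on C2, drawn with single bonds on both sides of the step. The phenyl ring stays on C5, and the difluoromethyl group stays on C7. The double bond of the ring therefore carries the phenyl ring at one end and the difluoromethyl group at the other, and the two fluorines sit on the ring carbon C2, bonded to both of those ends.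

A bond's progress is the share made of its change in Wiberg bond order from end to end of the path; the energies, electronic, in the gas phase, at B3LYP-D3(BJ)/def2-SVP, count from the complex of the two partners. The barrier comes to 8.3 kcal/mol, the reaction energy to -54.1 kcal/mol. The saddle point has C2-C7 at 2.51 Å (bond order 0.29) and C2-C5 at 2.02 Å (bond order 0.37). There the two forming bonds have come 32% of their way on the mean; in its class, 141 steps computed alike, the median is 26% and eight of ten lie between 19% and 36%: this step lies inside that span. Up to a reaction energy of -64.2 kcal/mol, their median, these steps make up the more downhill half, with saddle points at a median of 25%; the other half at 31%: in this class the bonds have come less far at the saddle points of the more downhill steps; this step is of the less downhill half. Three classes computed alike, in the order of their median reaction energies, each with that median and with the median of how far the bonds have come at its saddle points: this step's class, 141 steps: -64.2 kcal/mol, 26%; a Claisen-type [3,3]-sigmatropic rearrangement of an allyl vinyl or allyl aryl ether, sulfide or amine, 2,132 steps: -16.3 kcal/mol, 44%; an ester pyrolysis (syn elimination of an acid from a carboxylic or carbonic ester), 217 steps: +8.8 kcal/mol, 53%. Eight of ten or more of the steps of this step's class keep within 10 points of its median; allow for as much on a next step of the class; less far the more downhill that next step is.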